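`C[C:1]#[N+:6][S-:2].C1C[C:3](=[O:9])C1`

The bonds C1-O9 and S2-C3 have to be made in `C[C:1]#[N+:6][S-:2].C1C[C:3](=[O:9])C1>>C[C:1]1=[N:6][S:2][C:3]2(CCC2)[O:9]1`. Of the bonds drawn, none breaks outright: O9-C3 drops to a single bond, and C1-N6, drawn triple on the left, is drawn double on the right. The sulfur-bearing partner carries a formal positive charge on N6 and a formal negative charge on S2, and its reacting ends are C1 and S2. The other partner brings C3 and O9, the two atoms of its carbonyl group. C1, N6, S2, C3 and O9 thus make up a five-membered ring in the product, and C3 stays a member of the four-membered carbon ring.

The step drawn here, read from left to right, is a 1,3-dipolar cycloaddition of a nitrile sulfide to a carbonyl group.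

The saddle point and the minima on both sides were optimised at B3LYP-D3(BJ)/def2-SVP, and every other level named below is a single point on those structures. How high is the barrier, what is the reaction energy, and how far do the two numbers differ from level to level? Energies are given in electronic energy at B3LYP-D3(BJ)/def2-SVP in the gas phase, unless something else is named, and a barrier is counted from the separated molecules. For the saddle point, the optimised structures yield a barrier in electronic energy above the separated molecules at B3LYP-D3(BJ)/def2-SVP in the gas phase that comes to 4.5 kcal/mol. The whole step carries a reaction energy of -30.8 kcal/mol in electronic energy between the separate, relaxed molecules of the two sides at B3LYP-D3(BJ)/def2-SVP in the gas phase.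

What happens when the basis set alone is replaced? The calculation arrives at a barrier in electronic energy above the separated molecules at B3LYP-D3(BJ)/def2-TZVP//B3LYP-D3(BJ)/def2-SVP in the gas phase that comes to 7.4 kcal/mol. For the whole step, the entry is a reaction energy of -27.8 kcal/mol in electronic energy between the separate, relaxed molecules of the two sides at B3LYP-D3(BJ)/def2-TZVP//B3LYP-D3(BJ)/def2-SVP in the gas phase. In direct terms, set against B3LYP-D3(BJ)/def2-SVP, B3LYP-D3(BJ)/def2-TZVP//B3LYP-D3(BJ)/def2-SVP raises the barrier, counted from the separated molecules, by 2.9 kcal/mol, both in electronic energy in the gas phase.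

With that basis set kept and another functional in place, the next level is PBE0-D3(BJ)/def2-TZVP. Its saddle point comes with a barrier in electronic energy above the separated molecules at PBE0-D3(BJ)/def2-TZVP//B3LYP-D3(BJ)/def2-SVP in the gas phase that comes to 5.6 kcal/mol. The two sides of the step are separated by a reaction energy of -37.5 kcal/mol in electronic energy between the separate, relaxed molecules of the two sides at PBE0-D3(BJ)/def2-TZVP//B3LYP-D3(BJ)/def2-SVP in the gas phase. As a shift, set against B3LYP-D3(BJ)/def2-SVP, PBE0-D3(BJ)/def2-TZVP//B3LYP-D3(BJ)/def2-SVP raises the barrier, counted from the separated molecules, by 1.1 kcal/mol, both in electronic energy in the gas phase.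

The last two levels share a third functional and differ in basis set. The first of them, ωB97X-D/def2-SVP, uses the basis set of the geometry's own level. It assigns the saddle point a barrier in electronic energy above the separated molecules at ωB97X-D/def2-SVP//B3LYP-D3(BJ)/def2-SVP in the gas phase that comes to 7.7 kcal/mol. The step as a whole then has a reaction energy of -35.4 kcal/mol in electronic energy between the separate, relaxed molecules of the two sides at ωB97X-D/def2-SVP//B3LYP-D3(BJ)/def2-SVP in the gas phase. Here, set against B3LYP-D3(BJ)/def2-SVP, ωB97X-D/def2-SVP//B3LYP-D3(BJ)/def2-SVP raises the barrier, counted from the separated molecules, by 3.3 kcal/mol, both in electronic energy in the gas phase.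

The series closes with ωB97X-D/6-311+G(d,p). This single point yields a barrier in electronic energy above the separated molecules at ωB97X-D/6-311+G(d,p)//B3LYP-D3(BJ)/def2-SVP in the gas phase that comes to 9.8 kcal/mol. For the two sides of the step, the calculation has a reaction energy of -32.2 kcal/mol in electronic energy between the separate, relaxed molecules of the two sides at ωB97X-D/6-311+G(d,p)//B3LYP-D3(BJ)/def2-SVP in the gas phase. Finally, set against B3LYP-D3(BJ)/def2-SVP, ωB97X-D/6-311+G(d,p)//B3LYP-D3(BJ)/def2-SVP raises the barrier, counted from the separated molecules, by 5.3 kcal/mol, both in electronic energy in the gas phase.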